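`C[S:1]Cc1cccc(F)c1.C=C[CH2:4][Br:3]`

What happens when this sulfide meets this allylic bromide, and how high is the barrier on the way?

Good question, and we can take it slowly, beginning with what the drawing tells us. S1 carries two carbon groups: a methyl group and a benzyl group whose ring bears a fluorine. C4 is a methylene carbon that holds Br3 and stands next to a carbon-carbon double bond. Here is the reaction as drawn: `C[S:1]Cc1cccc(F)c1.C=C[CH2:4][Br:3]>>C=C[CH2:4][S@+:1](C)Cc1cccc(F)c1.[Br-:3]`. On the left S1 has two carbon neighbours and no charge; on the right it has three carbon neighbours and a formal positive charge, and Br3 stands alone as bromide with a formal negative charge.

As drawn, from left to right, this step is a bimolecular alkylation of a sulfide by an alkyl halide to a sulfonium salt.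

So S1-C4 forms and C4-Br3 breaks.

From these structures one would expect the sulfur to attack C4 from the side opposite Br3. The forecaster reasoned that the carbon-bromine bond would stretch and then release bromide. It expected a single stage through one transition state and no hidden intermediate. The forecaster argued that a neutral nucleophile giving a charge-separated product should place the transition state past the midpoint. It concluded that the transition state would be late. The forecaster reasoned that the bromine departure would be the earlier change, with the carbon-bromine bond more broken than the sulfur-carbon bond formed. The forecaster assumed that a neutral sulfur partly encumbered by its alkyl arms would set the height of the barrier.

With those expectations in mind, we can walk along the path. What follows is electronic energy at B3LYP-D3(BJ)/ma-def2-SVP (with p functions on hydrogen) in a conductor-like polarizable continuum model of acetonitrile wherever nothing else is named, with each barrier counted from the complex of the two partners; the geometries were optimised in that medium too. By bond order is meant the Wiberg bond order in the IAO basis.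

Keep your eye on the three atoms S1, C4 and Br3. 3% into the stretch of the path in which the bonds change, the electronic energy at B3LYP-D3(BJ)/ma-def2-SVP (with p functions on hydrogen) in a conductor-like polarizable continuum model of acetonitrile stands at 2.7 kcal/mol above the complex of the two partners; S1-C4 is 3.13 Å long (bond order 0.03), C4-Br3 is 2.11 Å long (0.84).

Where does the transition state lie? The transition state lies at 48% of the stretch of the path in which the bonds change. The blind forecast that the transition state would be late does not hold: the two forming and breaking bonds have made 46% of their change in bond order at the transition state, on average: by that measure (under 40% early, over 60% late) it is central; where it lies on the way, in per cent of the stretch, is another measure.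

Take each bond on its own now. S1-C4 reaches half of its change at 63% of the stretch of the path in which the bonds change, and C4-Br3 reaches half of its change at 39% of that stretch. At the transition state, S1-C4 is less advanced than C4-Br3. Concerning the sequence, the blind forecast that C4-Br3 would change before S1-C4 along the path has the numbers leaning in its favour: they put C4-Br3 ahead, though not by enough on every measure for a firm call.

Look at C4 once more, between S1 and Br3. 51% into the stretch of the path in which the bonds change, the electronic energy at B3LYP-D3(BJ)/ma-def2-SVP (with p functions on hydrogen) in a conductor-like polarizable continuum model of acetonitrile stands at 9.7 kcal/mol above the complex of the two partners; S1-C4 is 2.60 Å long (bond order 0.32), C4-Br3 is 2.66 Å long (0.34). At 51% of that stretch the path is not yet at its end: the energy there lies 19.8 kcal/mol above the minimum at the product end of the path. The calculation gives a reaction energy of -10.1 kcal/mol in electronic energy between the minima at the two ends of the path at B3LYP-D3(BJ)/ma-def2-SVP (with p functions on hydrogen) in a conductor-like polarizable continuum model of acetonitrile.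

How high is the barrier? One answer is a barrier in electronic energy above the complex of the two partners at ωB97M-V/def2-TZVP//B3LYP-D3(BJ)/ma-def2-SVP (with p functions on hydrogen) in a conductor-like polarizable continuum model of acetonitrile that comes to 17.5 kcal/mol. The path's own figure is a barrier in electronic energy above the complex of the two partners at B3LYP-D3(BJ)/ma-def2-SVP (with p functions on hydrogen) in a conductor-like polarizable continuum model of acetonitrile that comes to 9.7 kcal/mol. The blind forecast of 20.0 kcal/mol for the barrier in electronic energy above the complex of the two partners at B3LYP-D3(BJ)/ma-def2-SVP (with p functions on hydrogen) in a conductor-like polarizable continuum model of acetonitrile came out 10.3 kcal/mol too high. The blind forecast that the path would run in one stage holds: the path runs in one stage.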